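Let us put the step on the board: `C[C@@H:5]1[CH:3]=[C:1](CC#N)[CH2:6][C:9]1=[O:4]>>C/[CH:5]=[CH:3]/[C:1](CC#N)=[CH2:6].[C-:9]#[O+:4]`. We read the five-membered ring of the ketone from its carbonyl carbon C9, which carries O4. On one side of C9 sits C5, which bears a methyl group; on the other sits C6, a methylene. C3 and C1 make up the ring's double bond, and C1 carries the cyanomethyl arm, with its cyano group at the end.

Going across the arrow, C5-C9 and C6-C9 break. C5-C3 rises to a double bond, C1-C6 rises to a double bond, and C3-C1 drops to a single bond. C9-O4 is drawn as a triple bond in `[C-]#[O+]`.

The step drawn here, read from left to right, is a cheletropic loss of carbon monoxide from a cyclic ketone to a diene.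

We work from one set of structures: the saddle point and the minima on both sides were optimised at B3LYP-D3(BJ)/def2-SVP, and every other level we look at is a single point on those structures. How high does the saddle point stand above the ketone, and how far does that number differ from one level to the next? What does the reaction energy come to at each level?

Unless something else is named, an energy here is an electronic energy at B3LYP-D3(BJ)/def2-SVP in the gas phase, and a barrier is counted from the reactant at its lowest located minimum.

Let us take the shifts before the barriers, one level at a time. In the calculation, in electronic energy in the gas phase, the change from B3LYP-D3(BJ)/def2-SVP to B3LYP/6-31G(d)//B3LYP-D3(BJ)/def2-SVP lowers the barrier, counted from the reactant at its lowest located minimum, by 1.1 kcal/mol. The dispersion term comes next: at B3LYP-D3(BJ)/def2-SVP, in electronic energy, the D3(BJ) dispersion term moves the barrier, counted from the reactant at its lowest located minimum, by 0.8 kcal/mol, which counts as about the same. For the next level on our list, in electronic energy in the gas phase, the change from B3LYP-D3(BJ)/def2-SVP to M06-2X/6-31G(d)//B3LYP-D3(BJ)/def2-SVP raises the barrier, counted from the reactant at its lowest located minimum, by 1.9 kcal/mol. Then, in electronic energy in the gas phase, the change from B3LYP-D3(BJ)/def2-SVP to PBE0-D3(BJ)/def2-TZVP//B3LYP-D3(BJ)/def2-SVP raises the barrier, counted from the reactant at its lowest located minimum, by 3.3 kcal/mol. And to close the shifts, in electronic energy in the gas phase, the change from B3LYP-D3(BJ)/def2-SVP to ωB97X-D/6-311+G(d,p)//B3LYP-D3(BJ)/def2-SVP raises the barrier, counted from the reactant at its lowest located minimum, by 5.2 kcal/mol.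

Now we write the barriers themselves on the board, in that same order of levels, with the geometry's own level at the head. Keeping the structures of the saddle point and of the minima on both sides as B3LYP-D3(BJ)/def2-SVP gave them, the barrier in electronic energy above the reactant at its lowest located minimum in the gas phase is 52.1 kcal/mol at B3LYP-D3(BJ)/def2-SVP, 51.1 kcal/mol at B3LYP/6-31G(d), 52.9 kcal/mol at B3LYP/def2-SVP, 54.1 kcal/mol at M06-2X/6-31G(d), 55.4 kcal/mol at PBE0-D3(BJ)/def2-TZVP and 57.3 kcal/mol at ωB97X-D/6-311+G(d,p).

Now the other end of the arrow, with the diene `C=C(/C=C/C)CC#N` and carbon monoxide set apart from each other and compared with the ketone. For these two sides the calculation gives a 27.4 kcal/mol reaction energy in electronic energy between the separate, relaxed molecules of the two sides at B3LYP-D3(BJ)/def2-SVP in the gas phase. Next come a 23.3 kcal/mol reaction energy in electronic energy between the separate, relaxed molecules of the two sides at B3LYP/6-31G(d)//B3LYP-D3(BJ)/def2-SVP in the gas phase and a 23.6 kcal/mol reaction energy in electronic energy between the separate, relaxed molecules of the two sides at B3LYP/def2-SVP//B3LYP-D3(BJ)/def2-SVP in the gas phase. The list continues with a 26.3 kcal/mol reaction energy in electronic energy between the separate, relaxed molecules of the two sides at M06-2X/6-31G(d)//B3LYP-D3(BJ)/def2-SVP in the gas phase and a 32.1 kcal/mol reaction energy in electronic energy between the separate, relaxed molecules of the two sides at PBE0-D3(BJ)/def2-TZVP//B3LYP-D3(BJ)/def2-SVP in the gas phase. It closes with a 26.9 kcal/mol reaction energy in electronic energy between the separate, relaxed molecules of the two sides at ωB97X-D/6-311+G(d,p)//B3LYP-D3(BJ)/def2-SVP in the gas phase.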